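`CC(=O)[N-:1]/[N+:8](C)=[N:2]/C.CO/[CH:3]=[CH:9]/C`

The bonds you have to make are N2-C9 and N1-C3, as you can read from the drawn step: `CC(=O)[N-:1]/[N+:8](C)=[N:2]/C.CO/[CH:3]=[CH:9]/C>>CO[C@@H:3]1[N:1](C(C)=O)[N:8](C)[N:2](C)[C@H:9]1C`. No bond is drawn as breaking, but C9-C3 drops to a single bond, and so does N2-N8. As drawn, from left to right, this step is a 1,3-dipolar cycloaddition of an azimine to an alkene. Partner A is `C/[N:2]=[N+:8](\C)[N-:1]C(C)=O`, which bears N1, N2 and N8, and partner B is `C/[CH:9]=[CH:3]/OC`, which bears C3 and C9.

What sits on the reacting atoms? N1 carries the acetyl group, N2 and N8 each carry a methyl group, C3 carries the methoxy group and C9 carries a methyl group. Once both new bonds stand, a ring of five atoms is closed. That leaves you some open questions. Which partner gives electrons? Which new bond has come further at the saddle point, and how high is the climb?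

Start with the frontier orbitals. The gap from the HOMO of partner B to the LUMO of partner A at B3LYP-D3(BJ)/def2-SVP, 4.1 eV, is smaller than the gap from the HOMO of partner A to the LUMO of partner B at B3LYP-D3(BJ)/def2-SVP, 7.3 eV. Now go to the saddle point itself. The optimised structure has lengths of 2.12 Å for N2-C9 and 2.22 Å for N1-C3 at the transition state, along with a single imaginary frequency of 336i cm-1. For the next numbers, the bond orders are of Wiberg's kind, in the IAO basis and the charges are IAO charges, at B3LYP-D3(BJ)/def2-SVP. So how far has each new bond come? The bond order of N2-C9 at the transition state, 0.38, is larger than that of N1-C3, 0.28. And the bonds inside the partners? The same structure carries N2-N8 with a bond order of 1.30 at the transition state, C9-C3 with a bond order of 1.44 and N8-N1 with a bond order of 1.19.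

Where on the path are you? The two forming bonds have made 33% of their change in bond order on average. The saddle point is early, and the path has a single stage.

Now for the energies. The level is PBE0-D3(BJ)/def2-SVP//B3LYP-D3(BJ)/def2-SVP in the gas phase and the energies are given in electronic energy with zero-point energy, unless something else is named; a barrier is counted from the complex of the two partners. What does it cost to bend each partner into shape? The electronic distortion energy of partner A at B3LYP-D3(BJ)/def2-SVP in the gas phase, 13.8 kcal/mol, is larger than that of partner B, 9.6 kcal/mol. Once bent, the partners meet with an electronic interaction energy of -24.0 kcal/mol between the two distorted partners at the transition state at B3LYP-D3(BJ)/def2-SVP in the gas phase.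

How high is the climb, then? The calculation gives a barrier of 8.8 kcal/mol in electronic energy with zero-point energy above the complex of the two partners at PBE0-D3(BJ)/def2-SVP//B3LYP-D3(BJ)/def2-SVP in the gas phase. And where does the step end? It ends at the product, with a reaction energy of -42.7 kcal/mol in electronic energy with zero-point energy between the minima at the two ends of the path at PBE0-D3(BJ)/def2-SVP//B3LYP-D3(BJ)/def2-SVP in the gas phase.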